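How high is the barrier of this step, and which number does the word "barrier" stand for? In the reaction `Fc1cc(NC(=O)C(=O)NC[C@@H]([N:3](CC)CC)CC(C)C)ccc1Cl.[Br:8][CH2:7]C=C>>[N+:3](CC)(CC)([C@@H](CC(C)C)CNC(C(=O)Nc1cc(F)c(cc1)Cl)=O)[CH2:7]C=C.[Br-:8]`, N3 carries two ethyl groups and a stereogenic carbon. That carbon bears an isobutyl group and a methylene group joined through nitrogen to two adjacent carbonyl groups, and these through a second nitrogen to a phenyl ring bearing chlorine and fluorine. C7 carries a vinyl group and Br8. The new bond N3-C7 forms and C7-Br8 breaks; in the product N3 bears four carbons and a formal positive charge, beside a bromide anion. In kind, the step is a displacement of halide from an alkyl halide by a tertiary amine.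

How high does the saddle point between these two sides stand, in which kind of energy, and counted from which zero? For this answer, numbers mean gas-phase electronic energy, measured from the isolated molecules, except where stated. The neural network potential OrbMol v2 produced coordinates and energies. The computation shows a 26.2 kcal/mol barrier, in electronic energy, above the separate molecules. The barrier comes from a single starting conformer.

What happens to this number when the kind of energy changes? The free energy here treats low modes after Grimme: the entropy of each vibration lies between that of a harmonic oscillator and that of a free rotor, closer to the rotor the softer the vibration, while zero-point energy and enthalpy stay harmonic. Free energy (Grimme's treatment of low modes, at 298 K and 1 atm) instead of electronic energy lifts the barrier counted from the isolated molecules by 16.8 kcal/mol. The same saddle point then carries a 43.0 kcal/mol barrier, in free energy, above the isolated molecules.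

What happens when the zero moves, with the two partners held together in place of apart? The electronic barrier is 7.4 kcal/mol higher from the partners' complex than from the separate molecules. Here the saddle point carries a 33.6 kcal/mol barrier, in electronic energy, above the partners' complex. Beside it stands a 36.2 kcal/mol barrier, in free energy, above the partners' complex. The potential stands in for ωB97M-V with def2-TZVPD.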